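`FC(F)c1cc[n:7][c:3]([N:4]=[N+:5]=[N-:9])c1`

N7-N9 is the one bond that has to be made in this step, and the drawn structures mark none as broken: the ring nitrogen N7 bonds to the terminal nitrogen N9 of the azide group on the neighbouring carbon C3, and C3-N4 gains double-bond character. The whole change, with the reacting atoms labelled, is `FC(F)c1cc[n:7][c:3]([N:4]=[N+:5]=[N-:9])c1>>FC(F)c1cc[n:7]2[n:9][n:5][n:4][c:3]2c1`.

The reactant, `[N-:9]=[N+:5]=[N:4][c:3]1cc(C(F)F)cc[n:7]1`, is a pyridine ring with two substituents. The ring nitrogen N7 carries no substituent; it is bonded to C3 and to a ring carbon bearing hydrogen. C3 carries the azide group through N4, and the azide chain runs from N4 through N5 to N9, with a formal positive charge on N5 and a formal negative charge on N9. The other ring neighbour of C3 is a carbon bearing hydrogen, and the next ring atom along is the carbon with the difluoromethyl group. Counted round the ring, that carbon lies three bonds from N7 in either direction. The group has two fluorine atoms and one hydrogen on its carbon.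

The product, `FC(F)c1cc[n:7]2[n:9][n:5][n:4][c:3]2c1`, has no formal charges. It consists of a six-membered ring and a five-membered ring fused along a shared edge. The shared atoms are C3 and N7. The new ring runs from N7 through N9, N5 and N4 to C3 and back to N7, and it holds four nitrogen atoms and one carbon. N7 is now bonded to C3, N9 and a ring carbon. The difluoromethyl group ends up on the same carbon as in the reactant, in the six-membered ring and outside the new ring, and its own bonds are the same on both sides of the arrow.

A card of this reaction's class is counted over 57 reactions that we have computed ourselves, each with a path that joins its two ends; each is, as drawn, an azide-tetrazole ring closure; all of them start from a 2-azidopyridine with a group at position 4. At ωB97M-V/def2-TZVP//B3LYP-D3(BJ)/def2-SVP in the gas phase, all energies are electronic; a barrier counts from the minimum at the reactant end of the path. The card's median barrier is 20.1 kcal/mol, and eight of ten of its barriers lie between 19.7 kcal/mol and 20.4 kcal/mol. How far such an estimate carries, the members show: left out in turn and given the median of the others, they are missed by 0.2 kcal/mol on the mean; for 100% of them the estimate lies within two kcal/mol. For this reaction the estimate, the median of the other members, is 20.1 kcal/mol. Its calculated barrier is 20.1 kcal/mol. Among the card's barriers this one lies inside the span that holds eight of ten. The estimate came out exactly right, to the tenth; the card's mean error is 0.2 kcal/mol. At the saddle point, N7-N9: between 1.97 Å and 1.99 Å in eight of ten of the card's reactions, 1.98 Å by the card's estimate, 1.98 Å in the calculation. By how far its bonds have changed, this is an early transition state.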